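`O=[c:7]1[o:1][c:2](-c2ccc(-c3ccccc3)o2)[n:8][s:9]1`

Two bonds have to break, C2-O1 and S9-C7, and two more change their order, C2-N8 and C7-O1, in this reaction: `O=[c:7]1[o:1][c:2](-c2ccc(-c3ccccc3)o2)[n:8][s:9]1>>O=[C:7]=[O:1].c1ccc(-c2ccc([C:2]#[N+:8][S-:9])o2)cc1`.

The step drawn here, read from left to right, is a loss of carbon dioxide from a 1,3,4-oxathiazol-2-one to a nitrile sulfide.

Start on the left of the arrow. The reactant is one molecule with three rings strung in a row: a five-membered ring holding the reacting atoms, then a furan, then a phenyl ring. Walk round the five-membered ring and you meet C7, O1, C2, N8 and S9, and then C7 again. C7 is a carbonyl carbon. It carries an unlabelled oxygen by a double bond outside the ring, with O1 on one side and S9 on the other. C2 carries O1, N8 and the furan. N8 and S9 sit next to each other in the ring, and neither has a substituent. No ring atom here carries a hydrogen.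

Now the right of the arrow, where there are two molecules. Carbon dioxide, `O=[C:7]=[O:1]`, is made of C7, O1 and the unlabelled oxygen. The nitrile sulfide, `[S-:9][N+:8]#[C:2]c1ccc(-c2ccccc2)o1`, keeps everything else: the furan and the phenyl ring, then C2, N8 and S9 in a chain, with S9 at the open end.

So the ring has to come apart at two places. C2-O1 breaks, and that takes O1 away from the carbon holding the furan. S9-C7 breaks, and that takes C7 away from the sulfur. The two cuts leave the ring in two fragments, and the pair of atoms C7 and O1 goes off with the carbonyl oxygen. C7-O1 rises to a double bond, which gives the two double bonds of carbon dioxide. C2-N8 is drawn as a triple bond in the nitrile sulfide. N8 and S9 stay joined throughout. The drawn product carries a formal positive charge on N8 and a formal negative charge on S9, while the reactant is drawn with no formal charges.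

As for what sits at the reacting atoms, the one carbon substituent is the furan on C2. It is attached through a furan carbon next to the furan oxygen. The other carbon next to that oxygen carries the phenyl ring. C7 carries only its carbonyl oxygen.

At B3LYP-D3(BJ)/def2-SVP in the gas phase: electronic energies, counted from the minimum at the reactant end of the path; a bond's progress is the share made of its change in Wiberg bond order between the path's two ends.

The step has a barrier of 34.9 kcal/mol and a reaction energy of +7.7 kcal/mol.

The saddle point in numbers: C2-O1 2.04 Å (bond order 0.28) and S9-C7 2.19 Å (bond order 0.53).

On the mean the two breaking bonds have come 61% of their way at the saddle point; the 144 steps of its class computed alike show a median of 62%, eight of ten between 61% and 62%: this step lies at the lower edge of that span, within a point of its end.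

Of these steps the half with a reaction energy of +8.4 kcal/mol or under has its saddle points at a median of 62%, the other half at 62%: within a point of each other: in this class the two halves do not part; this step is of the less uphill half.

Beside two other classes computed alike, from the most downhill on, each with its median reaction energy and the median of how far the bonds have come at its saddle points: a Diels-Alder reaction, 3,859 steps: -34.9 kcal/mol, 35%; a propargyl Claisen-type [3,3]-sigmatropic rearrangement to an allene, 120 steps: -24.9 kcal/mol, 38%; this step's class, 144 steps: +8.4 kcal/mol, 62%.

Of every 100 steps of this step's class 100 have the bond in C2-O1's place further along at the saddle point, 0 the one in S9-C7's place, and in 0 the two are level or no call can be made; in this step C2-O1 is the further along.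

A next step of this step's class has one point to allow for around the class's median: eight of ten or more of its steps keep within that. On the same geometries the more reliable ωB97M-V/def2-TZVP gives this step a barrier of 42.9 kcal/mol and a reaction energy of +17.8 kcal/mol. At ωB97M-V/def2-TZVP the median reaction energy for this step's class would be about +17 kcal/mol in place of +8.4 kcal/mol.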